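In `CS[C:7](=[S:6])[O:4][CH2:5]/[CH:3]=[CH:8]/C1OCCO1>>CS[C:7]([S:6][C@H:8](C1OCCO1)[CH:3]=[CH2:5])=[O:4]` the bond S6-C8 has to be made and the bond O4-C5 has to be broken. The structures ask for more than those two changes: as drawn, C7-O4 rises to a double bond and S6-C7 drops to a single bond, while C5-C3 rises to a double bond and C3-C8 drops to a single bond. The methylsulfanyl group on C7 and the five-membered ring with two oxygen atoms on C8 stand on both sides of the arrow. In the product C8 is a stereocentre, drawn with one configuration. As drawn, from left to right, this step is a [3,3] rearrangement of an O-allylic thiono compound to the S-allylic thiolo compound, drawn as one step.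

The saddle point and the minima on both sides were optimised at B3LYP-D3(BJ)/def2-SVP; every other level named below is a single point on those structures. At the saddle point the reacting atoms form a ring of six atoms, in the shape of a boat. What stays open are the energies. How high is the barrier between the reactant and the saddle point, and how far does that number differ from level to level? What does the reaction energy come to at each level?

The level is B3LYP-D3(BJ)/def2-SVP in the gas phase, the energies are given in electronic energy and a barrier is counted from the reactant at its lowest located minimum, unless something else is named. The calculation gives a 24.7 kcal/mol barrier in electronic energy above the reactant at its lowest located minimum at B3LYP-D3(BJ)/def2-SVP in the gas phase. Over the whole step it finds a -12.0 kcal/mol reaction energy in electronic energy between the reactant and the product, each at its lowest located minimum at B3LYP-D3(BJ)/def2-SVP in the gas phase.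

The first change of level touches the basis set alone. The computed barrier is now a 24.1 kcal/mol barrier in electronic energy above the reactant at its lowest located minimum at B3LYP-D3(BJ)/def2-TZVP//B3LYP-D3(BJ)/def2-SVP in the gas phase. The step as a whole carries a -13.1 kcal/mol reaction energy in electronic energy between the reactant and the product, each at its lowest located minimum at B3LYP-D3(BJ)/def2-TZVP//B3LYP-D3(BJ)/def2-SVP in the gas phase. Set against B3LYP-D3(BJ)/def2-SVP, B3LYP-D3(BJ)/def2-TZVP//B3LYP-D3(BJ)/def2-SVP moves the barrier, counted from the reactant at its lowest located minimum, by 0.6 kcal/mol: the two values count as about the same; both barriers are in electronic energy in the gas phase.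

What happens when this basis set stays and the density functional changes? Single points yield a 28.0 kcal/mol barrier in electronic energy above the reactant at its lowest located minimum at PBE0-D3(BJ)/def2-TZVP//B3LYP-D3(BJ)/def2-SVP in the gas phase. Over the whole step the balance is a -12.7 kcal/mol reaction energy in electronic energy between the reactant and the product, each at its lowest located minimum at PBE0-D3(BJ)/def2-TZVP//B3LYP-D3(BJ)/def2-SVP in the gas phase. How far does this barrier lie from the one at the level of the geometry? Set against B3LYP-D3(BJ)/def2-SVP, PBE0-D3(BJ)/def2-TZVP//B3LYP-D3(BJ)/def2-SVP raises the barrier, counted from the reactant at its lowest located minimum, by 3.3 kcal/mol; both barriers are in electronic energy in the gas phase.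

Another density functional on the same basis set comes next. Its single points bring a 30.7 kcal/mol barrier in electronic energy above the reactant at its lowest located minimum at ωB97M-V/def2-TZVP//B3LYP-D3(BJ)/def2-SVP in the gas phase. For the step as a whole they bring a -13.1 kcal/mol reaction energy in electronic energy between the reactant and the product, each at its lowest located minimum at ωB97M-V/def2-TZVP//B3LYP-D3(BJ)/def2-SVP in the gas phase. Set against B3LYP-D3(BJ)/def2-SVP, ωB97M-V/def2-TZVP//B3LYP-D3(BJ)/def2-SVP raises the barrier, counted from the reactant at its lowest located minimum, by 6.0 kcal/mol; both barriers are in electronic energy in the gas phase.

The basis set of the optimisation comes back in the next case, under a different density functional. The computed value is a 32.1 kcal/mol barrier in electronic energy above the reactant at its lowest located minimum at ωB97X-D/def2-SVP//B3LYP-D3(BJ)/def2-SVP in the gas phase. The step as a whole carries a -11.6 kcal/mol reaction energy in electronic energy between the reactant and the product, each at its lowest located minimum at ωB97X-D/def2-SVP//B3LYP-D3(BJ)/def2-SVP in the gas phase. Set against B3LYP-D3(BJ)/def2-SVP, ωB97X-D/def2-SVP//B3LYP-D3(BJ)/def2-SVP raises the barrier, counted from the reactant at its lowest located minimum, by 7.4 kcal/mol; both barriers are in electronic energy in the gas phase.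

The last level differs from that of the optimisation in density functional and in basis set. Its single points arrive at a 32.4 kcal/mol barrier in electronic energy above the reactant at its lowest located minimum at M06-2X/6-31G(d)//B3LYP-D3(BJ)/def2-SVP in the gas phase. Over the whole step they arrive at a -9.5 kcal/mol reaction energy in electronic energy between the reactant and the product, each at its lowest located minimum at M06-2X/6-31G(d)//B3LYP-D3(BJ)/def2-SVP in the gas phase. Set against B3LYP-D3(BJ)/def2-SVP, M06-2X/6-31G(d)//B3LYP-D3(BJ)/def2-SVP raises the barrier, counted from the reactant at its lowest located minimum, by 7.7 kcal/mol; both barriers are in electronic energy in the gas phase.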